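In `c1coc([C:7](c2ccco2)=[CH:9][CH2:8][N:4]=[N+:5]=[N-:1])c1>>c1coc([C:7](c2ccco2)([N:1]=[N+:5]=[N-:4])[CH:9]=[CH2:8])c1`, N1-C7 is the bond to be made and N4-C8 the bond to be broken. The step drawn here, read from left to right, is a [3,3]-sigmatropic shift of an allylic azide (Winstein rearrangement). The reactant, `[N-:1]=[N+:5]=[N:4][CH2:8][CH:9]=[C:7](c1ccco1)c1ccco1`, is an azide on a three-carbon chain: C8 is a methylene carbon bonded to N4 and to C9, C9 carries one hydrogen and is double-bonded to C7, and C7 bears two furan rings, each joined through the ring carbon next to its oxygen. The azide unit of the reactant runs from N4, the nitrogen on carbon, through N5, which has the formal positive charge, to N1, the terminal nitrogen with the formal negative charge. The product, `[CH2:8]=[CH:9][C:7]([N:1]=[N+:5]=[N-:4])(c1ccco1)c1ccco1`, is an azide with that unit at the other end of the three-carbon chain. Its C7 has four single bonds: to the two furan rings, to C9 and to N1. C9-C7, a double bond in the reactant, is a single bond in the product, and C8-C9, a single bond in the reactant, is a double bond in the product. C8 is now the terminal methylene carbon of a vinyl group, with C9 as its one neighbour other than hydrogen. In the azide unit of the product, N1 is the nitrogen on carbon and N4 is the terminal nitrogen with the formal negative charge. The carbon that bears the azide unit carries two hydrogens in the reactant and two furan rings in the product. Reactant and product are isomers. Each reaction energy is taken between the reactant and the product, each at its lowest located minimum; only the level of the energy changes: the geometries are those of B3LYP-D3(BJ)/def2-SVP; the energies are electronic, in the gas phase. This step's reaction energy reads 12.2 kcal/mol at B3LYP-D3(BJ)/def2-SVP and 7.4 kcal/mol at ωB97M-V/def2-TZVP, a shift of -4.8 kcal/mol. Among the 108 steps counted for this class, shifts run from -2.5 kcal/mol to -0.5 kcal/mol in eight cases of ten, with a median of -1.6 kcal/mol; this step is among those counted and lies under that span. With a further step of this class in hand, take 1.6 kcal/mol off its reaction energy at B3LYP-D3(BJ)/def2-SVP to estimate the one at ωB97M-V/def2-TZVP, with a margin of 1.1 kcal/mol, as far as that span reaches from the median; that margin is on the change of level alone. Applied to this step, the rule turns 12.2 kcal/mol into 10.6 kcal/mol (less 1.6 kcal/mol); the calculation at ωB97M-V/def2-TZVP has 7.4 kcal/mol; 3.2 kcal/mol apart, outside the margin.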